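`[CH3:5][OH:1].C[C:6](Cc1ccccn1)=[O:3]`

What do you see on the reacting atoms when you look at the drawing? On the left, C5 carries H5 and two further hydrogens and is bonded to O1, which bears H1. Its partner is a ketone. Its carbonyl carbon, C6, is double-bonded to O3, with a methyl group on one side and on the other a methylene group that carries a pyridine ring. Here is the step as drawn: `[CH3:5][OH:1].C[C:6](Cc1ccccn1)=[O:3]>>[CH2:5]=[O:1].C[C@H:6](Cc1ccccn1)[OH:3]`.

The step drawn here, read from left to right, is an uncatalysed transfer of two hydrogens from an alcohol to a carbonyl group.

Read the changes off the two sides, and you find that two bonds form, H5-C6 and H1-O3, and two break, H5-C5 and O1-H1. H5 moves from C5 to C6, and H1 moves from O1 to O3. C5-O1 rises to a double bond, and C6-O3 drops to a single bond.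

What would you predict from the structures alone? From these structures one would expect both hydrogens to cross in a single passage over one saddle. The forecaster reasoned that a charged intermediate would find no stabilisation without acid or metal. The forecaster judged the step to be uphill, so it expected a late transition state. Such a structure should have H5 close to C6 and H1 close to O3. The forecaster argued that O3 would grow alkoxide-like as H5 arrived at C6 and would then pull H1 across. It expected H1-O3 to change before H5-C6. The forecaster reasoned that the energy cost would lie in H5 leaving C5 with no polarisation help.

Now you can walk the path. Unless something else is named, an energy here is an electronic energy at B3LYP-D3(BJ)/def2-SVP in the gas phase, and a barrier is counted from the complex of the two partners. Bond orders are Wiberg bond orders in the IAO basis and charges are IAO charges.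

Keep your eye on H5 and H1: at 1% of the stretch of the path in which the bonds change the electronic energy at B3LYP-D3(BJ)/def2-SVP in the gas phase is 10.8 kcal/mol above the complex of the two partners, with H5-C6 at 1.95 Å (bond order 0.04), H1-O3 at 1.61 Å (0.11), H5-C5 at 1.11 Å (0.91), O1-H1 at 0.97 Å (0.76).

How high is the barrier? The calculation finds a barrier in electronic energy above the complex of the two partners at ωB97M-V/def2-TZVP//B3LYP-D3(BJ)/def2-SVP in the gas phase that comes to 38.8 kcal/mol. Beside it stands a barrier in electronic energy above the complex of the two partners at B3LYP-D3(BJ)/def2-SVP in the gas phase that comes to 33.0 kcal/mol. The blind forecast of 38.0 kcal/mol for the barrier in electronic energy above the complex of the two partners at B3LYP-D3(BJ)/def2-SVP in the gas phase lies 5.0 kcal/mol over the calculated value.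

Where does the transition state lie? The transition state comes at 47% of the stretch of the path in which the bonds change. The blind forecast that the transition state would be late does not hold: judged by how far the bond changes have come at the transition state, 52% on average (under 40% early, over 60% late), the transition state is central; the per cent of the stretch says where it lies on the way, which is another measure.

Look again at H5 and H1, this time between C5 and C6 and between O1 and O3: at 48% of the stretch of the path in which the bonds change the electronic energy at B3LYP-D3(BJ)/def2-SVP in the gas phase is 32.8 kcal/mol above the complex of the two partners, with H5-C6 at 1.31 Å (bond order 0.50), H1-O3 at 1.13 Å (0.51), H5-C5 at 1.37 Å (0.43), O1-H1 at 1.25 Å (0.37).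

The point at 48% of that stretch is not the path's end: its energy stands 25.2 kcal/mol above the minimum at the product end of the path. The calculation gives a reaction energy in electronic energy between the minima at the two ends of the path at B3LYP-D3(BJ)/def2-SVP in the gas phase that comes to 7.6 kcal/mol.

Do the bonds change together or one after the other? The blind forecast that H1-O3 would change before H5-C6 along the path does not hold: along the path H1-O3 and H5-C6 change together. H1-O3 reaches half of its change at 45% of the stretch of the path in which the bonds change, and H5-C6 reaches half of its change at 47% of that stretch.

As for the shape of the path, the blind forecast that the path would run in one stage holds: along the path the bonds change in one stage.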